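Note to self, the bonds to make and break in `O=[S@:9]1[CH2:1][C:8](c2c(F)c(F)c(F)c(F)c2F)=[CH:3][CH2:7][O:4]1>>O=[S:9]=[O:4].Fc1c(F)c(F)c([C:8](=[CH2:1])[CH:3]=[CH2:7])c(F)c1F`: C1-S9 and C7-O4 break, and the remaining changes are changes of bond order between atoms that are already joined.

The step drawn here, read from left to right, is a retro-hetero-Diels-Alder loss of sulfur dioxide from a sultine to a diene.

The reactant `O=[S@:9]1[CH2:1][C:8](c2c(F)c(F)c(F)c(F)c2F)=[CH:3][CH2:7][O:4]1` has a ring of six atoms as drawn: S9, C1, C8, C3, C7 and O4, with O4 closing back onto S9. S9 is a stereocentre as drawn. Besides its ring bonds to C1 and O4, it carries one oxygen outside the ring through a double bond. C1 and C7 are both methylene carbons, C1 bonded to sulfur and C7 to oxygen. C3 carries one hydrogen. C8 carries no hydrogen and bears the pentafluorophenyl group, an aryl ring with fluorine on all five free positions. The one carbon-carbon double bond of the sultine is C8-C3, and it drops to a single bond. C1-C8 and C3-C7 each rise to a double bond. O4-S9 rises to a double bond too. Two molecules come out of this: sulfur dioxide `O=[S:9]=[O:4]`, with S9 now double-bonded to both of its oxygens, and the diene `[CH2:7]=[CH:3][C:8](=[CH2:1])c1c(F)c(F)c(F)c(F)c1F`, whose two end carbons C1 and C7 are now terminal methylene groups. At the saddle point the reacting atoms form a ring of six atoms, and the shape is exo.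

B3LYP-D3(BJ)/def2-SVP for energies, geometries and harmonic frequencies alike, an ideal gas at 298.15 K and 1 atm; in this class one molecule passes through the saddle point, and barriers count from the reactant at its lowest located minimum. The Gibbs free energy of activation is the electronic barrier plus the changes in zero-point energy and thermal enthalpy, plus the entropy term, which is minus the temperature times the change in entropy. In electronic energy the barrier is 22.1 kcal/mol, in free energy 19.9 kcal/mol: this step's correction comes to -2.2 kcal/mol. Taken alone the entropy term amounts to -0.5 kcal/mol; with one molecule, translation is kept and rotation nearly so, and what changes is vibration. 324 steps of the class are counted: their median correction is -1.9 kcal/mol, and four of five run from -2.3 kcal/mol to -1.2 kcal/mol; this step's correction lies inside that range. With only the electronic barrier of a further step in hand: take off 1.9 kcal/mol, keep 0.7 kcal/mol as margin; at least four of five counted steps lay inside. The rule's answer for this step is 20.2 kcal/mol, the calculated barrier 19.9 kcal/mol; they part by 0.3 kcal/mol: inside the margin.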